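`COC(=O)C[N+:8](=[CH2:2])[O-:3].CO[C:1]#[CH:4]>>COC(=O)C[N:8]1[CH2:2][C:1](OC)=[CH:4][O:3]1`

`CC[N+:8](=[CH2:2])[O-:3].CO[C:1]#[CH:4]>>CC[N:8]1[CH2:2][C:1](OC)=[CH:4][O:3]1`

The two reactions drawn here belong to one class: read from left to right, each is a 1,3-dipolar cycloaddition of a nitrone to an alkyne.

The single change between the two structures is the group on N8: the (methoxycarbonyl)methyl member carries a methylene carbon joined to an ester group there, and the ethyl member carries a two-carbon chain. The rest of the two drawings is identical. In each member, one reactant is a nitrone: N8 bears a formal positive charge and is double-bonded to the methylene carbon C2, and it is singly bonded to O3, which bears a formal negative charge. The other reactant, common to both members, is a terminal alkyne with a methoxy group on C1 and a hydrogen on C4. Two bonds form in each reaction, C2-C1 and O3-C4, and no bond breaks. C2-N8 drops to a single bond, and the triple bond C1-C4 becomes a double bond. The varied group stands on N8, an atom that neither gains nor loses a bond, and N8 is directly joined to C2 and O3, which each gain one. Each product is a neutral five-membered ring of N8, C2, C1, C4 and O3, with the methoxy group on C1 and the varied group outside the ring on N8.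

The two barriers have the same kind of zero: the separated molecules; gaps of 1.0 kcal/mol or less are left uncalled; no structure is optimised anew in the solvent model: the geometries are the gas-phase ones; the kind of energy and the level stay the same throughout: electronic energy, at B3LYP-D3(BJ)/def2-SVP.

In the gas phase, the (methoxycarbonyl)methyl member has a barrier of 6.9 kcal/mol and the ethyl member one of 8.9 kcal/mol: the two lie 2.0 kcal/mol apart, and the (methoxycarbonyl)methyl member has the lower barrier.

The (methoxycarbonyl)methyl member's barrier stands at 10.9 kcal/mol and the ethyl member's at 12.6 kcal/mol in a conductor-like polarizable continuum model of acetonitrile; between the two lies a gap of 1.7 kcal/mol, the (methoxycarbonyl)methyl member being the lower.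

The change from the gas phase to the conductor-like model of acetonitrile moves the (methoxycarbonyl)methyl member's barrier by +4.0 kcal/mol and the ethyl member's by +3.7 kcal/mol; the gap between the two, counted as the ethyl member's barrier less the (methoxycarbonyl)methyl member's, changes from +2.0 kcal/mol to +1.7 kcal/mol, by 0.3 kcal/mol.

For the 266 pairs counted in this class, which 274 reactions make up, the sizes of the moves have these medians: 4.0 kcal/mol for a barrier, 0.4 kcal/mol for a gap; for eight of ten gaps the move is 0.8 kcal/mol or less; where the gap is called in the gas phase, in 183 pairs, the order holds in the conductor-like model of acetonitrile in 162, turns in 1 and is too close to call in 20; the count takes in this pair too.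

With a further pair of the class in view, the gap in the conductor-like model of acetonitrile is estimated as the gap in the gas phase, plus or minus 0.8 kcal/mol in eight cases of ten; the barriers themselves move at least twice as far: 4.0 kcal/mol in the median against 0.4 kcal/mol; these numbers are on the change of medium alone, not on how true the continuum model is.

For this pair the gap's move is 0.3 kcal/mol: within the 0.8 kcal/mol that covers eight cases of ten; the pair's order holds: the (methoxycarbonyl)methyl member has the lower barrier in the gas phase and in the conductor-like model of acetonitrile.

How often such an estimate holds was counted on some computed cases of the class; for further cases it may hold less often.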